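Note to self on `C[O:2][CH2:6][C:3]#[CH:9]>>C[O:2][CH:9]=[C:3]=[CH2:6]`. O2 carries a methyl group on one side and the methylene carbon C6 on the other. C6 is bonded to C3, and C3 is triply bonded to C9, which bears the lone alkyne hydrogen. In the product O2 sits on C9 and C6 is a terminal methylene group of an allene. So O2-C9 forms and O2-C6 breaks. C3-C9 drops to a double bond, and C6-C3 rises to a double bond. The reacting atoms O2, C6, C3 and C9 form a ring of four atoms at the transition state.

What would one expect from the drawings alone? The forecaster reasoned that an uncatalysed shift of the methoxy group through a four-centre arrangement should be costly. It reasoned that the triple bond would have to bend to receive the oxygen. The forecaster thought the lone pairs on O2 could ease this by allowing some charge separation, and it expected the barrier to be large all the same. On geometry, the forecaster argued that the tetrahedral C6 should be ready to flatten, whereas C9 would have to bend its hydrogen away and rehybridise before overlap could be good. It therefore expected both oxygen contacts to be stretched, with O2-C9 expected to be the longer, and it guessed that O2-C6 would be the further advanced in bond order.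

Bond orders (Wiberg, IAO basis) and IAO charges are ours, at B3LYP-D3(BJ)/def2-SVP on the geometries of the data set of Grambow, Pattanaik and Green, as is any energy named at that level. The saddle point and the energies at ωB97X-D3/def2-TZVP are that set's own: electronic energies in the gas phase, each side as the set optimised it. The set checked that the motion of the imaginary mode fits the bonds that change, and it reports no path followed down from the saddle point.

Now the geometry of the four-membered ring: O2-C9 at the transition state, 1.57 Å, is shorter than O2-C6, 1.71 Å. For the forming bond, the blind forecast of 2.15 Å for O2-C9 at the transition state was 0.58 Å too long. The forecast of 2.00 Å for O2-C6 was 0.29 Å too long. For scale, the optimised structures have O2-C6 at 1.40 Å in the reactant and O2-C9 at 1.36 Å in the product.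

How far has each bond come? In bond-order terms, O2-C9 has made 69% of its change in bond order at the transition state, and O2-C6 has made 41% of its change in bond order. Turning to the pair as a whole: the blind forecast that O2-C6 would be further along than O2-C9 at the transition state is not borne out in bond order: the numbers lean against it and put O2-C9 ahead, though not by enough on every measure for a firm call. As to where the saddle point stands between the two sides, the transition state is central. The mode that belongs to it shows a single imaginary frequency of 341i cm-1.

How high is the climb? The calculation finds a 67.7 kcal/mol barrier above the reactant. On that energy, the blind forecast of 48.0 kcal/mol for the barrier was 19.7 kcal/mol too low. Setting allene against alkyne yields a reaction energy of -3.7 kcal/mol. The way back has a reverse barrier of 71.4 kcal/mol above the product.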